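How high is the barrier of this step, and what margin do I keep for a further step of its class?

Let us read the drawing: `C[C:5](=[CH2:3])[C:6](C)=[CH2:4].CC[C:1](C)=[S:7]>>CC[C@:1]1(C)[CH2:3][C:5](C)=[C:6](C)[CH2:4][S:7]1`. The step drawn here, read from left to right, is a hetero-Diels-Alder reaction of a diene with a thiocarbonyl compound. The diene `[CH2:3]=[C:5](C)[C:6](=[CH2:4])C` has a methyl group on each of its inner carbons, C5 and C6, while its outer ends, C3 and C4, are methylene carbons double-bonded to C5 and C6 respectively. The partner `CC[C:1](C)=[S:7]` holds its carbon-sulfur double bond between C1 and S7, and C1 bears a methyl group and an ethyl group.

Now the changes. C3-C1 forms, joining one methylene end of the diene to the thiocarbonyl carbon, and C4-S7 forms, joining the other methylene end to sulfur. C1-S7 drops to a single bond, C3-C5 and C6-C4 each drop to a single bond, and C5-C6 rises to a double bond. At the transition state the six reacting atoms form a ring, in the exo arrangement, with ethyl as the reference group. The product `CC[C@:1]1(C)[CH2:3][C:5](C)=[C:6](C)[CH2:4][S:7]1` has a new six-membered ring holding one sulfur atom, and C1 now bears the methyl group, the ethyl group, C3 and S7, as a stereocentre drawn in one configuration.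

In the steps of this class two molecules meet at the saddle point; either barrier is a height above the separated molecules; energies, harmonic frequencies and geometries are from B3LYP-D3(BJ)/def2-SVP, each gas ideal, 1 atm, 298.15 K. From electronic to Gibbs free energy a barrier adds three changes: zero-point energy, thermal enthalpy, and entropy times minus the temperature. This step's barrier goes from 6.5 kcal/mol in electronic energy to 20.7 kcal/mol in free energy: by +14.2 kcal/mol. +13.6 kcal/mol is the entropy term by itself: where two molecules moved and turned freely, one unit does so at the saddle point, and the rest has become vibration. A median correction of +14.7 kcal/mol comes from 148 counted steps of the class; the range +13.8 kcal/mol to +15.8 kcal/mol covers four of five; the step told here lies inside that range. The class's lesson for a further step: electronic barrier plus 14.7 kcal/mol for the barrier in free energy; a margin of 1.1 kcal/mol covered at least four in five counted steps. Here: 6.5 kcal/mol plus 14.7 kcal/mol makes 21.2 kcal/mol, against 20.7 kcal/mol computed: 0.5 kcal/mol apart, inside the margin. With the geometries unchanged, a better level, ωB97M-V/def2-TZVP, gives this step an electronic barrier of 13.7 kcal/mol.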